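`Cl[c:1]1o[cH:6][cH:3][cH:9]1.N#C[C:4](C#N)=[CH2:8]`

The ring of six atoms in which the bonds change is C1, C9, C3, C6, C4 and C8, four carbons from one molecule and two from the other: `Cl[c:1]1o[cH:6][cH:3][cH:9]1.N#C[C:4](C#N)=[CH2:8]>>N#C[C:4]1(C#N)[C@H:6]2O[C@:1](Cl)([CH:9]=[CH:3]2)[CH2:8]1`. The step drawn here, read from left to right, is a Diels-Alder reaction. On the left stand two molecules. One is a chlorofuran, `Cl[c:1]1[cH:9][cH:3][cH:6]o1`, a five-membered ring of four carbons and one oxygen, with C1-C9 and C3-C6 drawn as its double bonds. The two ring carbons bonded to the oxygen are the reacting ends of this molecule: C1 carries the chlorine and C6 carries a hydrogen. The other molecule is an alkene, `[CH2:8]=[C:4](C#N)C#N`, in which C4 carries two cyano groups and C8 is a methylene end. On the right stands one molecule, `N#C[C:4]1(C#N)[CH2:8][C@@:1]2(Cl)[CH:9]=[CH:3][C@@H:6]1O2`, a bicycle: a six-membered carbon ring with the oxygen as a one-atom bridge across it. Two bonds are new on this side. C1-C8 joins the chlorine-bearing carbon to the methylene end, and C6-C4 joins the hydrogen-bearing carbon to the carbon with the cyano groups. No pair of atoms loses its bond altogether; what is gone is three double bonds. C1-C9, C3-C6 and C8-C4 each drop to a single bond, and C9-C3 rises to a double bond. C1 and C6 are stereocentres in the product, and the drawing gives the configuration of both. A single level serves throughout, B3LYP-D3(BJ)/def2-SVP in the gas phase, for geometries and harmonic frequencies too; in this class two molecules become one; both reaction energies are differences between the separate, relaxed molecules of the two sides, product side less reactant side. In electronic energy the reaction energy is -9.4 kcal/mol, with zero-point energy -6.4 kcal/mol: this step's correction comes to +3.0 kcal/mol. The correction is a change in zero-point energy, the energy that every vibration keeps even at absolute zero: one molecule made from two has more vibrations than the two had together. Over all 22,029 computed steps in which two molecules become one, whatever their class, none larger than 28 non-hydrogen atoms, the corrections have their median at +4.5 kcal/mol; +3.4 kcal/mol to +5.6 kcal/mol holds four in five; for a similar step of a class not counted here: add 4.5 kcal/mol to its electronic reaction energy; margin 1.1 kcal/mol. That margin comes from the classes counted, most of them cycloadditions, and holds less often outside them. +5.1 kcal/mol is the median correction of 4,083 counted steps of this one class; four in five of them lie from +3.6 kcal/mol to +5.6 kcal/mol; this step lies under that range. To estimate the reaction energy with zero-point energy of a further step of this class, add 5.1 kcal/mol to its electronic reaction energy and allow 1.5 kcal/mol (how far that range reaches from its median); it is the correction's spread that the margin measures: how accurate the reaction energy is at this level is another matter. Here the rule by the count of molecules yields -4.9 kcal/mol and the calculation -6.4 kcal/mol: a gap of 1.5 kcal/mol, outside that rule's margin of 1.1 kcal/mol. With the class known, -9.4 kcal/mol plus 5.1 kcal/mol comes to -4.3 kcal/mol, which leaves 2.1 kcal/mol to the computed -6.4 kcal/mol, outside the class's margin of 1.5 kcal/mol; on this step the rule by the count of molecules is the closer of the two.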